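What sits on the reacting atoms? In `CN(C)C(=O)[CH:7]=[N+:9]=[N-:8]`, C7 carries one hydrogen and a dimethylamide group, and it is joined to N9, which is joined to the terminal N8. In `C[C:2]#[C:4]c1ccoc1`, C2 carries a methyl group, C4 carries a furan ring, and a triple bond joins the two. The step as drawn is `CN(C)C(=O)[CH:7]=[N+:9]=[N-:8].C[C:2]#[C:4]c1ccoc1>>CN(C)C(=O)[C@@H:7]1[N:9]=[N:8][C:2](C)=[C:4]1c1ccoc1`.

The step drawn here, read from left to right, is a 1,3-dipolar cycloaddition of a diazo compound to an alkyne.

C7-C4 forms and N8-C2 forms, which closes a ring of five atoms. The drawn product has a double bond at C4-C2 and another at N9-N8, while C7-N9 drops from a double to a single bond.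

What could be said of the energies from these structures alone? The forecaster reasoned that the amide group would stabilise the dipole by conjugation and so raise the barrier. The forecaster reasoned that groups on both alkyne carbons would stand in the way of the forming bonds. It also assumed that the furan ring would activate only weakly. The electronic barrier should then lie somewhat above that of simple parent partners. The forecaster expected a strongly exothermic step since a weak pi system and a high-energy dipole would give way to two new bonds. It reasoned that the lost amide conjugation and the new ring would temper this release.

A barrier means nothing until its terms are fixed. The setting, unless another is named: electronic energy, ωB97M-V/def2-TZVP//B3LYP-D3(BJ)/def2-SVP, the gas phase, with a barrier measured from the separated molecules.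

How high, then, is the saddle point? The calculation places it at a barrier of 21.0 kcal/mol in electronic energy above the separated molecules at ωB97M-V/def2-TZVP//B3LYP-D3(BJ)/def2-SVP in the gas phase.

The blind forecast of 21.0 kcal/mol for the barrier in electronic energy above the separated molecules at ωB97M-V/def2-TZVP//B3LYP-D3(BJ)/def2-SVP in the gas phase came out exactly right, which counts as a hit.

Do molecules climb a bare electronic surface? The vibrations have to be asked about next. With zero-point energy the step shows a barrier of 22.4 kcal/mol in electronic energy with zero-point energy above the separated molecules at ωB97M-V/def2-TZVP//B3LYP-D3(BJ)/def2-SVP in the gas phase.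

Enthalpy comes next, with a barrier of 21.8 kcal/mol in enthalpy above the separated molecules at ωB97M-V/def2-TZVP//B3LYP-D3(BJ)/def2-SVP in the gas phase.

The height that enters a rate is the gap between the transition state and its starting point once temperature is counted.

In its harmonic form it appears as a barrier of 37.0 kcal/mol in free energy (harmonic, 1 atm) above the separated molecules at ωB97M-V/def2-TZVP//B3LYP-D3(BJ)/def2-SVP in the gas phase.

Does the handling of the low modes matter? Grimme's treatment gives a barrier of 37.2 kcal/mol in free energy (low modes after Grimme, 1 atm) above the separated molecules at ωB97M-V/def2-TZVP//B3LYP-D3(BJ)/def2-SVP in the gas phase.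

The standard state is a further choice to check. The harmonic value for it is a barrier of 35.1 kcal/mol in free energy (harmonic, 1 M) above the separated molecules at ωB97M-V/def2-TZVP//B3LYP-D3(BJ)/def2-SVP in the gas phase, and the Grimme value is a barrier of 35.3 kcal/mol in free energy (low modes after Grimme, 1 M) above the separated molecules at ωB97M-V/def2-TZVP//B3LYP-D3(BJ)/def2-SVP in the gas phase.

Must the count begin at the separated molecules? The two partners also form a complex at the reactant end of the path. Counted from there, the calculation has a barrier of 25.2 kcal/mol in electronic energy above the complex of the two partners at ωB97M-V/def2-TZVP//B3LYP-D3(BJ)/def2-SVP in the gas phase.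

The free energy from that complex stands at a barrier of 26.9 kcal/mol in free energy (low modes after Grimme, 1 atm) above the complex of the two partners at ωB97M-V/def2-TZVP//B3LYP-D3(BJ)/def2-SVP in the gas phase.

Where does the step lead?

The path has a reaction energy of -47.5 kcal/mol in electronic energy between the minima at the two ends of the path at ωB97M-V/def2-TZVP//B3LYP-D3(BJ)/def2-SVP in the gas phase.

The geometry method has a reaction energy of -43.7 kcal/mol in electronic energy between the minima at the two ends of the path at B3LYP-D3(BJ)/def2-SVP in the gas phase.

The step has a reaction energy of -51.7 kcal/mol in electronic energy between the separate, relaxed molecules of the two sides at ωB97M-V/def2-TZVP//B3LYP-D3(BJ)/def2-SVP in the gas phase.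

The blind forecast of -38.0 kcal/mol for the reaction energy in electronic energy between the separate, relaxed molecules of the two sides at ωB97M-V/def2-TZVP//B3LYP-D3(BJ)/def2-SVP in the gas phase came out 13.7 kcal/mol too high.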